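What could the forecaster see? The drawn structures, the bonds that change, the setting of the calculation, and the questions. What not? Any number. I take the same view and read the drawings myself.

The reactants are `C[C:3]([C:6](O)=[O:10])=[CH2:9]` and `[H]/N=[CH:7]/[NH2:11]`. The products are `C[CH:3]1[C:6](O)([OH:10])[CH2:9]1` and `N=[C:7]=[NH:11]`. I go through the bonds one by one. C7-H7 breaks and C3-H7 forms, so H7 changes hands from carbon to carbon. N11-H11 breaks and O10-H11 forms, so H11 changes hands from nitrogen to oxygen. C6-C9 forms, and that closes a three-membered ring of C3, C6 and C9 in the product. C6-O10 drops to a single bond. C3-C9 drops to a single bond. N11-C7 rises to a double bond. I commit to that list. The reacting atoms at the saddle point make a ring of eight.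

Now the forecast. The forecaster pictured H7 as a hydride-like hydrogen and H11 as a proton. It reasoned that the small ring, the two hydroxyl groups on one carbon and the cumulated nitrogen product should all cost energy. The forecaster argued that the conjugation of the alkene with the carboxyl group would be given up as well. From this the forecaster concluded that the transition state should look like the products and would therefore be late. It expected C3-H7 to be well advanced and N11-H11 to be stretched considerably. The forecaster thought the barrier should be large, because three bonds would have to form and two break in one cyclic arrangement. It also judged the hydride-type transfer to an alkene carbon to be intrinsically difficult. The forecaster assumed that the methyl group on C3 would help only mildly.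

The energies are electronic energies at B3LYP-D3/TZVP in the gas phase, each side as the set optimised it, each molecule on its own: the energies and the saddle point come from the RGD1 data set, which assigned the saddle point to this reaction with a trained classifier and reports no path followed from it at a DFT level. Ours are the bond orders (Wiberg, IAO basis) and the IAO charges, at B3LYP-D3(BJ)/def2-SVP on the set's geometries.

I begin with H7 and ask where it sits between its two carbons. The optimised saddle point has C3-H7 at 1.20 Å at the transition state and C7-H7 at 1.68 Å. On the new carbon-hydrogen distance: the forecast of 1.45 Å for C3-H7 was 0.25 Å too long. In bond orders I read a C3-H7 bond order of 0.69 and a C7-H7 bond order of 0.20.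

Next H11, between nitrogen and oxygen. Here the geometry shows O10-H11 at 1.16 Å and N11-H11 at 1.34 Å. The forecast of 1.30 Å for N11-H11 was 0.04 Å too short, which counts as a hit. As shares of change: O10-H11 has made 55% of its change in bond order, and N11-H11 has made 56% of its change in bond order.

Then the ring closure. The two carbons stand with C6-C9 at 2.11 Å, and C6-C9 has made 34% of its change in bond order. Set against the hydrogen going to C3: at the transition state, C3-H7 is further along than C6-C9. For the other two bonds of the acid on my list I find a C6-O10 bond order of 1.33 at the transition state and a C3-C9 bond order of 1.13.

How far has the whole set come? On average the several forming and breaking bonds stand at 59% of their change in bond order. As for the position of the saddle point, the blind forecast that the transition state would be late does not hold: the saddle point is central.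

Now the energies. Between the two sides the calculation finds a reaction energy that comes to 32.9 kcal/mol. The way back has a 49.4 kcal/mol reverse barrier above the separate products. In the forward direction there is an 82.3 kcal/mol barrier above the separate reactants. For that height, the blind forecast of 60.0 kcal/mol for the barrier was 22.3 kcal/mol too low. A second calculation, at the more reliable ωB97M-V/def2-TZVP//B3LYP-D3(BJ)/def2-SVP and with each molecule at its lowest located minimum, gives this step a forward barrier of 93.5 kcal/mol.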